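What happens to the atoms in this step, and how far is its reaction energy corrected?

Start with the groups at the reacting atoms, all of which stand in the drawing: `COC(=O)C[C:8]#[N+:5][S-:4].C[Se][CH:7]=[CH2:9]>>COC(=O)C[C:8]1=[N:5][S:4][C@H:7]([Se]C)[CH2:9]1`. The step drawn here, read from left to right, is a 1,3-dipolar cycloaddition of a nitrile sulfide to an alkene.

On the left, `COC(=O)C[C:8]#[N+:5][S-:4]` ends in the chain C8, N5, S4: C8 bears a methylene carbon that links it to a methyl ester group, N5 carries a formal positive charge, S4 carries a formal negative one, and C8-N5 is drawn as a triple bond. Its partner `[CH2:9]=[CH:7][Se]C` has the carbon-carbon double bond C7-C9; C7 bears a hydrogen and a methylselanyl group, attached through selenium, and C9 is an unsubstituted methylene end. On the right stands one neutral molecule, `COC(=O)C[C:8]1=[N:5][S:4][C@H:7]([Se]C)[CH2:9]1`, with a five-membered ring of C8, N5, S4, C7 and C9. Two bonds are new: C8-C9 joins the nitrile carbon to the methylene end, and S4-C7 joins sulfur to the carbon bearing the selenium group. C9-C7 drops to a single bond. C8-N5 is a double bond on the right, and N5 and S4 carry no formal charge there. C7 is a stereocentre on the right, drawn with one configuration.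

The class is one in which two molecules become one; the level is B3LYP-D3(BJ)/def2-SVP in the gas phase, for geometries and harmonic frequencies too; the two reaction energies told here are taken between the separate, relaxed molecules of the two sides, as the product side's energy less the reactant side's. This step's reaction energy: -48.9 kcal/mol in electronic energy, -45.3 kcal/mol with zero-point energy; the correction is +3.6 kcal/mol. Zero-point energy is what vibrations hold even at absolute zero; one molecule made from two has more vibrations than the two had together. Whatever the class, over 22,029 computed steps in which two molecules become one, the largest with 28 non-hydrogen atoms, the median correction is +4.5 kcal/mol, four in five from +3.4 kcal/mol to +5.6 kcal/mol; without a class to go by, the estimate is the electronic reaction energy plus 4.5 kcal/mol, give or take 1.1 kcal/mol. That margin comes from the classes counted, most of them cycloadditions, and holds less often outside them. Within the class, over 792 counted steps, the correction has its median at +3.8 kcal/mol; +3.3 kcal/mol to +4.6 kcal/mol holds four of five; this step lies inside that range. The reaction energy with zero-point energy of a further step of this class is estimated by its electronic reaction energy plus 3.8 kcal/mol, the margin being 0.8 kcal/mol, that range's farthest reach from its median; both margins are on the correction between the two kinds of energy, neither on the level's own error. For this step the count of molecules alone leads to -44.4 kcal/mol, the calculation to -45.3 kcal/mol: a gap of 0.9 kcal/mol, inside the count's margin of 1.1 kcal/mol. With the class's median instead, -48.9 kcal/mol plus 3.8 kcal/mol makes -45.1 kcal/mol, 0.2 kcal/mol away from the computed -45.3 kcal/mol, inside the class's margin of 0.8 kcal/mol; on this step the class's rule is the closer of the two.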